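Start with the bonds, and for that you need the drawing in front of you: `CC(C)(C)c1ccc[n:7]c1.[CH2:1]1[O:3][O:8]1>>CC(C)(C)c1ccc[n+:7]([O-:3])c1.[CH2:1]=[O:8]`. What has to be made, and what has to be broken? One bond forms, N7-O3, between the ring nitrogen of the pyridine and an oxygen of the small ring. Two bonds break, O3-O8 and O3-C1. O8-C1 rises to a double bond, and C1 and O8 leave as formaldehyde. O3 stays behind on N7, and the product carries a formal plus charge on N7 and a formal minus charge on O3. The tert-butyl group on the pyridine ring stays as drawn from one side to the other.

The step drawn here, read from left to right, is an oxidation of a pyridine at nitrogen to its N-oxide by a dioxirane.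

Now, you will hear people quote "the barrier" of a step like this as one number. Is there one number? From which zero do you count it, and with which method? And what happens once a medium surrounds the molecules? Let us take these questions in turn.

Unless something else is named, barriers are counted from the separated molecules and given in electronic energy, in the gas phase, at ωB97M-V/def2-TZVP//B3LYP-D3(BJ)/def2-SVP. On that footing the saddle point has a barrier of 19.3 kcal/mol above the separated molecules, in electronic energy at ωB97M-V/def2-TZVP//B3LYP-D3(BJ)/def2-SVP in the gas phase.

From where do you count? The partners also form a complex, and that gives you a second zero. This zero gives a barrier of 24.4 kcal/mol above the complex of the two partners, in electronic energy at ωB97M-V/def2-TZVP//B3LYP-D3(BJ)/def2-SVP in the gas phase. How far apart do the two zeros lie? Counted from the complex of the two partners the barrier in electronic energy at B3LYP-D3(BJ)/def2-SVP in the gas phase is 7.1 kcal/mol higher than counted from the separated molecules. The depth of the complex is no sharp number here: in a double-zeta basis close partners borrow each other's basis functions, and that lowers both the complex and the transition state by a few kcal/mol against the separated molecules.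

Now keep the structures as they are and change only the method. One set of structures, the saddle point and the minima on both sides as optimised at B3LYP-D3(BJ)/def2-SVP, gives a barrier in electronic energy above the separated molecules in the gas phase of 8.6 kcal/mol at B3LYP-D3(BJ)/def2-SVP, 22.8 kcal/mol at M06-2X/def2-TZVP, 12.3 kcal/mol at PBE0-D3(BJ)/def2-SVP and 19.3 kcal/mol at ωB97M-V/def2-TZVP. How large is each shift? With B3LYP-D3(BJ)/def2-SVP as the reference, M06-2X/def2-TZVP//B3LYP-D3(BJ)/def2-SVP gives a barrier, counted from the separated molecules, that is 14.2 kcal/mol higher, in electronic energy in the gas phase. For the other hybrid functional in the comparison, with B3LYP-D3(BJ)/def2-SVP as the reference, PBE0-D3(BJ)/def2-SVP//B3LYP-D3(BJ)/def2-SVP gives a barrier, counted from the separated molecules, that is 3.7 kcal/mol higher, in electronic energy in the gas phase.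

What about the surroundings? You have four continuum treatments to go through, one at a time. In the first, the barrier, counted from the separated molecules, falls by 9.1 kcal/mol on the way from the gas phase into a conductor-like polarizable continuum model of acetonitrile, at B3LYP-D3(BJ)/def2-SVP, in electronic energy. In the second, the barrier, counted from the separated molecules, falls by 6.8 kcal/mol on the way from the gas phase into the SMD (solvation model based on density) continuum model of acetonitrile, at B3LYP-D3(BJ)/def2-SVP, in electronic energy. In the third, the barrier, counted from the separated molecules, falls by 4.7 kcal/mol on the way from the gas phase into a conductor-like polarizable continuum model of toluene, at B3LYP-D3(BJ)/def2-SVP, in electronic energy. In the fourth, the barrier, counted from the separated molecules, falls by 3.8 kcal/mol on the way from the gas phase into the SMD (solvation model based on density) continuum model of toluene, at B3LYP-D3(BJ)/def2-SVP, in electronic energy.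

And where does the step lead? The step has a reaction energy that comes to -31.4 kcal/mol between the minima at the two ends of the path, in electronic energy at ωB97M-V/def2-TZVP//B3LYP-D3(BJ)/def2-SVP in the gas phase. The path shows a reaction energy that comes to -38.3 kcal/mol between the minima at the two ends of the path, in electronic energy at B3LYP-D3(BJ)/def2-SVP in the gas phase.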